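`COC(=O)c1cc([C@H]2OC[C:6](=[O:3])[C@@H]2Cl)oc1C.[IrH+:5]<-1<-2<-3<-45(<-[cH]6[cH]4[cH]3[cH-]1[cH]26)<-[NH:7](C)CC[O:4]5`

Both sides of this step keep the furan ring with its methyl group and its methyl ester, the five-membered ring with its oxygen and the carbon carrying chlorine, and, on the metal, the cyclopentadienyl ring and the carbon chain running from N7 to O4. Here it is: `COC(=O)c1cc([C@H]2OC[C:6](=[O:3])[C@@H]2Cl)oc1C.[IrH+:5]<-1<-2<-3<-45(<-[cH]6[cH]4[cH]3[cH-]1[cH]26)<-[NH:7](C)CC[O:4]5>>COC(=O)c1cc([C@H]2OC[C@@H:6]([OH:3])[C@@H]2Cl)oc1C.[Ir+:5]1<-2<-3<-4<-5([N:7](C)CC[O:4]1)<-[cH]1[cH]5[cH]2[cH-]3[cH]14`

The step is the reduction of a carbonyl group by an iridium hydride and the amine bound beside it. Reading the metal first: Ir5 carries H5, N7 carries H7 and a methyl group, and O4 closes a five-membered chelate ring through Ir5. The neural network potential OrbMol v2 supplied both geometries and energies. At the start Ir5 holds cyclopentadienyl and an amino alkoxide. The charges drawn on the metal and on its ring cancel, and the complex is neutral. On the organic partner, C6 carries O3 as a ketone and sits in the ring beside the carbon with chlorine. As drawn, C6-H5 and O3-H7 form while Ir5-H5 and N7-H7 break. At the start and at the end the two drawn molecules make up a single complex.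

The forecaster saw the structures, the type of step, the method and a remark on the start, but no number. The forecaster began with an electron-rich hydride on Ir5, pushed up by strong donation from the alkoxide oxygen, at a compact and accessible site beside the unsubstituted ring. The forecaster judged that the acidic H7 was ready to hydrogen-bond to O3, which placed the ketone in the outer sphere, held in a ring-like arrangement with nothing tying it to iridium. With chlorine on the neighbouring carbon and the ring oxygen withdrawing electron density, C6 seemed a strong hydride acceptor, which pointed to an easy step and an early to middling saddle point, with hydride transfer leading and H7 reaching O3 late in the same concerted event. The barrier left out the cost of bringing the partners together, yet in the gas phase only the hydrogen bond could steady the growing charge separation, and that kept the forecast from going very low. On the end side, the forecaster saw an unsaturated amido alkoxide iridium centre relieved by donation from nitrogen and oxygen, paired with an alcohol that could stay hydrogen-bonded. The forecaster reasoned that new carbon-hydrogen and oxygen-hydrogen bonds roughly paid for the lost ones and that the activated ketone helped, leaving the balance a little uphill. At the saddle point the forecaster pictured Ir5-H5 stretched only a little and C6-H5 still long.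

Now the calculation, geometry first. At the saddle point the hydride lies nearer to carbon than to the metal but still bridges both, and the proton is on the move. Ir5-H5 goes from 1.58 Å in the first minimum to 1.98 Å at the saddle point, and the forecast of 1.70 Å for Ir5-H5 in the transition structure came out 0.28 Å too short. C6-H5 is 1.20 Å in the transition state and 1.10 Å in the second minimum; for C6-H5 in the transition structure the guess came to 1.62 Å, 0.42 Å too long. N7-H7 is 1.02 Å in the first minimum and 1.13 Å at the saddle, and in the second minimum O3-H7 reads 0.98 Å. The saddle-point length of O3-H7 is left out, as the method fixes it less well. At the transition state the angle N7-H7-O3 comes to 169°. The frame moves along with them: in the first minimum O3-C6 is 1.20 Å, at the transition state 1.31 Å, in the second minimum 1.40 Å. Ir5-O4 goes from 2.05 Å in the first minimum to 1.98 Å at the transition state and to 1.96 Å in the second minimum. Ir5-N7 goes from 2.15 Å through 2.09 Å in the transition state to 1.94 Å.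

Now the energies. OrbMol v2 was fitted to ωB97M-V/def2-TZVPD; a small network taught at this level on like steps corrected the electronic energies. Zero-point energy is not part of the electronic energies, and a hydrogen moves in this step. The scale is gas-phase electronic energy, from the starting form. The computation returns an activation barrier of 16.1 kcal/mol. One arrangement and conformer of the partners was followed, and a lower one may exist. On the barrier the forecaster said 9.0 kcal/mol, which is 7.1 kcal/mol too low. The step ends 1.3 kcal/mol above its start, and the guess for end minus start, 2.0 kcal/mol, ended up 0.7 kcal/mol too high.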